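`COc1cccc([C@H:4]2[CH:7]=[C:6](C(F)(F)F)[O:8]2)c1>>COc1cccc(/[CH:4]=[CH:7]/[C:6](C(F)(F)F)=[O:8])c1`

`C[Si](C)(C)[C@H:4]1[CH:7]=[C:6](C(F)(F)F)[O:8]1>>C[Si](C)(C)/[CH:4]=[CH:7]/[C:6](C(F)(F)F)=[O:8]`

As drawn, from left to right, either reaction is a four-electron ring opening of a 2H-oxete.

One group separates the two structures: the substituent on C4, a 3-methoxyphenyl group in the 3-methoxyphenyl member and a trimethylsilyl group in the trimethylsilyl member. The rest of the drawing is common to both. Each reactant holds a four-membered ring of O8, C4, C7 and C6, with C6-C7 as its one double bond. C6 carries a trifluoromethyl group in addition to its ring bonds, and C7 carries one hydrogen. C4, the saturated ring carbon, carries one hydrogen and the varied group.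

In both members O8-C4 breaks and the ring opens. No bond forms between atoms that are unbonded in the reactant. O8-C6 rises to a double bond, C7-C4 rises to a double bond, and C6-C7 drops to a single bond.

The varied group stands directly on C4, one end of the bond that breaks. In the trimethylsilyl member the silicon atom is bonded to C4. In the 3-methoxyphenyl member a carbon of the benzene ring is bonded to C4, and the methoxy group sits meta to that carbon, on no reacting atom.

Each product is an open chain. C6 is the carbonyl carbon of a trifluoromethyl ketone with O8 as its oxygen, and C7 links it to C4 across a trans double bond.

For either member a barrier is the height above the reactant at its lowest located minimum; the level B3LYP-D3(BJ)/def2-SVP and the gas phase apply to every barrier here; both kinds of energy are computed on one set of geometries, optimised at B3LYP-D3(BJ)/def2-SVP, with the harmonic frequencies from there; no lower barrier is named where the two lie within 1.0 kcal/mol; a free energy here means 298.15 K and an ideal gas at 1 atm for every molecule.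

In electronic energy the barrier is 15.4 kcal/mol for the 3-methoxyphenyl member and 25.5 kcal/mol for the trimethylsilyl member; between the two lies a gap of 10.1 kcal/mol, the 3-methoxyphenyl member being the lower.

In free energy the calculation gives 14.4 kcal/mol for the 3-methoxyphenyl member and 22.9 kcal/mol for the trimethylsilyl member; the 3-methoxyphenyl member's is the lower by 8.5 kcal/mol.

The 3-methoxyphenyl member's barrier moves by -1.0 kcal/mol from electronic energy to free energy, the trimethylsilyl member's by -2.6 kcal/mol: the gap (the trimethylsilyl member's barrier less the 3-methoxyphenyl member's) goes from +10.1 kcal/mol to +8.5 kcal/mol and so moves by 1.6 kcal/mol.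

Over 368 counted pairs, made of 264 reactions of this class, a barrier's move has a median size of 1.9 kcal/mol, a gap's move one of 0.4 kcal/mol, and eight of ten gaps move by no more than 1.0 kcal/mol; of the 296 pairs whose gap is called in electronic energy, the order in free energy is the same in 282, the reverse in none and too close to call in 14; this pair is among those counted.

For a further pair of this class, the gap in electronic energy carries over to free energy as it is, within 1.0 kcal/mol in eight cases of ten; the barriers themselves move at least twice as far: 1.9 kcal/mol in the median against 0.4 kcal/mol; these numbers are on the change of the kind of energy alone, not on how true the harmonic treatment is.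

With 1.6 kcal/mol, the move of this pair's gap lies beyond the allowance of 1.0 kcal/mol; the pair's order holds: the 3-methoxyphenyl member has the lower barrier in electronic energy and in free energy.

How often such an estimate holds was counted on some computed cases of the class; for further cases it may hold less often.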